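`Br[C:2]#[N+:9][O-:6].FC(F)(F)/[N:1]=[CH:3]/c1ccccc1`

The question: what does exchanging the one group on C2 do to the barrier and to the transition state of this ring-forming step? The single change is that C2 bears bromine in the bromo member and hydrogen in the hydrogen member. The bromo member starts from `Br[C:2]#[N+:9][O-:6]` and the hydrogen member from `[CH:2]#[N+:9][O-:6]`. In each of them, C2 is joined to N9, N9 carries a formal plus charge, and O6 carries a formal minus charge. The partner is `FC(F)(F)/[N:1]=[CH:3]/c1ccccc1` in both members, with the trifluoromethyl group on N1 and the phenyl group on C3.

The full reactions are `Br[C:2]#[N+:9][O-:6].FC(F)(F)/[N:1]=[CH:3]/c1ccccc1>>FC(F)(F)[N:1]1[C:2](Br)=[N:9][O:6][C@H:3]1c1ccccc1` for the bromo member and `[CH:2]#[N+:9][O-:6].FC(F)(F)/[N:1]=[CH:3]/c1ccccc1>>FC(F)(F)[N:1]1[CH:2]=[N:9][O:6][C@H:3]1c1ccccc1` for the hydrogen member. Two bonds form: C2-N1 and O6-C3. As drawn, N1-C3 drops to a single bond and C2-N9 drops to a double bond. The product holds a ring of five atoms: N1, C2, N9, O6 and C3. The varied group therefore sits directly on an atom that gains a bond.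

How high is the barrier in each member, and what happens at each transition state? Throughout, energies are given in electronic energy at ωB97M-V/def2-TZVP//B3LYP-D3(BJ)/def2-SVP in the gas phase, unless something else is named, and a barrier is counted from the separated molecules. Going from the hydrogen member to the bromo member lowers the barrier in electronic energy above the separated molecules at ωB97M-V/def2-TZVP//B3LYP-D3(BJ)/def2-SVP in the gas phase by 3.8 kcal/mol, from 13.4 kcal/mol to 9.6 kcal/mol.

Now the transition states, where the reacting atoms form a ring of five atoms in each member. Bond orders are Wiberg bond orders in the IAO basis, at B3LYP-D3(BJ)/def2-SVP. Where does each one stand on the path? In the calculation, the transition state is early in both members.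

The group stands on C2. The bond to ask about next is C2-N1, then O6-C3, and then how evenly the two develop. The two members are about the same in the mean share of their change in bond order that the two forming bonds have made, the share of its change in bond order that C2-N1 has made, the share of its change in bond order that O6-C3 has made and the synchronicity, all at the transition state.

Where does the step end? Once the ring has closed, the reaction energy in electronic energy between the separate, relaxed molecules of the two sides at ωB97M-V/def2-TZVP//B3LYP-D3(BJ)/def2-SVP in the gas phase for the hydrogen member, -39.0 kcal/mol, is higher than that for the bromo member, -42.7 kcal/mol.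

A second reading of the barriers comes from the method that produced the geometries: the barrier in electronic energy above the separated molecules at B3LYP-D3(BJ)/def2-SVP in the gas phase for the hydrogen member, 9.5 kcal/mol, is higher than that for the bromo member, 5.6 kcal/mol.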